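The structure under discussion is this one: `[C:2]([c:9]1[c:5](-[c:4]2[c:3](sc3[c:1]2[cH:8]ccc3)[O:6]CC(F)(F)F)[cH:10]ccc1)#N`. Reading from the nitrile nitrogen, the triple bond leads to C2, C2 joins C9 of a benzene ring, and that ring continues to C5, where a single bond reaches C4 of a sulfur-containing ring fused to a second benzene ring. The moving part is the bond C5-C4, about which one ring system turns against the other while every bond stays in place. What happens here is a biaryl-type turn through the plane. Of the four atoms beside the axis, C10 bears a hydrogen, C9 bears a cyano group, C1 belongs to a fused ring and C3 bears an ether oxygen. Going through the plane brings C9 past C1 and C10 past C3. A neural network potential named OrbMol v2 supplied both energies and geometries. A forecast came first, made from the drawing and the motion alone, with no energy or geometry in hand.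

The forecaster first weighed the neighbours on each side of the bond and judged that they held the rings well away from a common plane at the start, with the contacts outweighing the gain from conjugation between the rings. In the flat form, the forecaster reasoned, the cyano carbon C2 had to pass H8 while H10 passed O6, and the cyano contact looked like the main cost, its first atom sitting directly in the path of the peri hydrogen. The H10 and O6 contact seemed milder, for the oxygen could bend away and the alkyl chain on O6 could turn out of the crowded region. The forecaster also took the sulfur ring to splay its outer substituents apart, which made the passage easier than in a comparable system of two benzene rings. The cyano group could bend in plane, the bond C4-C5 could stretch and the ring angles could widen, while partial conjugation in the flat form recovered a little energy. These relaxations led the forecaster to a moderate barrier, though one still well above that of a simple biaryl.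

The calculation follows the turn from the first minimum across the transition state to the second minimum. The twist about C5-C4 is about 60° in the first minimum, 6° at the transition state and about 60° in the second minimum. On the twist at the start the forecaster named 62°, which is about 2° too wide. The dihedral angle C9-C5-C4-C3 is 177° at the transition state. The local geometry at the axis can be read from its bond and from one ring angle. C5-C4 runs from 1.48 Å through 1.51 Å at the transition state to 1.48 Å. In the first minimum the angle C10-C5-C4 is 121°, at the transition state 118°, in the second minimum 121°. At the saddle point the contacts lie on opposite edges of the axis, with the cyano carbon C2 on one edge and the ether oxygen O6 on the other. Where C9 passes C1, the nearest approach is C2···H8 at 2.09 Å. Where C10 passes C3, the nearest approach is H10···O6 at 1.90 Å.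

Gas-phase electronic energy is meant, measured from the starting form. The passage carries a barrier of 20.1 kcal/mol. A single starting conformer stands behind the barrier. On the barrier the forecaster gave 13.0 kcal/mol, which is 7.1 kcal/mol too low. The potential imitates ωB97M-V in def2-TZVPD. The end lies at 0.0 kcal/mol against the start, which counts as level. Only this passage was computed, not the one that brings C9 past C3.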